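The first partner is the allene `C=C=C(C)C`, written with labels as `C=[C:5]=[C:8](C)[CH3:4]`. Its central carbon C5 is doubly bonded on one side to an unsubstituted methylene end and on the other side to C8. C8 carries two methyl groups, and one of them is C4 with the hydrogen H4. The second partner is the isocyanate `C[N:6]=[C:9]=O`, in which C9 stands between the oxygen and N6, and N6 bears a methyl group.

Which bonds must change to reach `C=[C:5]([C:9](=O)[NH:6]C)[C:8](C)=[CH2:4]`? C9-C5 forms and N6-H4 forms, while C4-H4 breaks. As drawn, C8-C5 drops to a single bond, C8-C4 rises to a double bond, and N6-C9 drops to a single bond. The atoms H4, C4, C8, C5, C9 and N6 close a ring of six atoms at the transition state.

What would one expect from the structures alone? The forecaster reasoned that C9 is a strongly electrophilic carbon, so that the carbon-carbon bond should be the opening event. It reasoned that the two methyl groups on C8 would support positive character on the allene side. The hydrogen was expected to move only once N6 had become basic enough to take it. The forecaster pictured one continuous path with no intermediate. For the height of the climb, the forecaster argued that distortion of the allene and loss of its pi bonding should cost energy, and that the diene and the amide being made should give some of it back. The forecaster thought that a carbon-carbon bond far along and a hydrogen only partly moved would place the transition state in the middle of the path.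

Two conventions are needed for the path. For the energies, the level is B3LYP-D3(BJ)/def2-SVP in the gas phase and the energies are given in electronic energy, unless something else is named; a barrier is counted from the complex of the two partners. For the bonds, bond orders are Wiberg bond orders in the IAO basis and charges are IAO charges.

Where do the three reacting contacts stand near the reactant end? 5% into the stretch of the path in which the bonds change, the electronic energy at B3LYP-D3(BJ)/def2-SVP in the gas phase stands at 20.5 kcal/mol above the complex of the two partners; C9-C5 is 2.39 Å long (bond order 0.09), N6-H4 is 2.13 Å long (0.03), C4-H4 is 1.11 Å long (0.91).

How high is the top, and where does it lie? The summit of the path is a barrier in electronic energy above the complex of the two partners at B3LYP-D3(BJ)/def2-SVP in the gas phase that comes to 33.0 kcal/mol. On the same geometries, the second level gives a barrier in electronic energy above the complex of the two partners at ωB97M-V/def2-TZVP//B3LYP-D3(BJ)/def2-SVP in the gas phase that comes to 37.6 kcal/mol. As to position, the transition state lies at 57% of the stretch of the path in which the bonds change.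

What do the bonds look like at that summit? At the transition state, N6-H4 is less advanced than C9-C5, and at the transition state, C4-H4 is less advanced than C9-C5.

Do the two bonds to H4 go separately or jointly? Along the path C4-H4 and N6-H4 change together.

What remains at the product end is the state of the amide and of the old bond to H4. 100% into the stretch of the path in which the bonds change, the electronic energy at B3LYP-D3(BJ)/def2-SVP in the gas phase stands at 11.8 kcal/mol below the complex of the two partners; C9-C5 is 1.57 Å long (bond order 0.92), N6-H4 is 1.01 Å long (0.84), C4-H4 is 1.92 Å long (0.05).

Now the forecast can be set against the calculation. On the height of the climb, the blind forecast of 30.0 kcal/mol for the barrier in electronic energy above the complex of the two partners at B3LYP-D3(BJ)/def2-SVP in the gas phase lies 3.0 kcal/mol under the calculated value. The blind forecast that C9-C5 would change before N6-H4 along the path holds: along the path C9-C5 changes before N6-H4. Regarding the number of stages: the forecast that the path would run in one stage holds: the path runs in one stage. As for the place of the saddle point, the forecast that the transition state would be central does not hold: judged by how far the bond changes have come, the transition state is early.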